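In `C/[CH:2]=[N:5]/N.C[C:9](N)=[O:7]>>C[C:9]1(N)[O:7][CH:2](C)[N:5]1N`, C2 carries a methyl group and a hydrogen, and its double bond runs to N5, whose other neighbour is an amino group. C9 carries a methyl group and an amino group, and its double bond runs to O7, which bears nothing further.

A carbon-nitrogen bond forms, a carbon-oxygen bond forms, a carbon-nitrogen double bond becomes a single bond and a carbon-oxygen double bond becomes a single bond: this pattern the step shares with the other members of its class, steps that start from two molecules, all from a public data set, all recomputed at one level.

For the class it counts which bonds change and which of them share an atom, nothing else in the molecules; no member has more than 9 non-hydrogen atoms.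

What are the two molecules? The one with C2 and N5 is the hydrazone of acetaldehyde, `C/C=N/N`, and the one with C9 and O7 is acetamide, `CC(N)=O`. Both are open chains.

Which atoms pair up? Each new bond links one molecule to the other. C9-N5 forms, from the carbonyl carbon of the amide to the doubly bonded nitrogen of the hydrazone. O7-C2 forms, from the carbonyl oxygen to the hydrazone carbon. C9-O7 drops to a single bond, and C2-N5 drops to a single bond.

What is new in the product, `C[CH:2]1[O:7][C:9](C)(N)[N:5]1N`? It holds a ring of four atoms, in which O7 and N5 each link C2 to C9. C2 and C9 now each bear four single bonds, N5 three and O7 two, and the ring carries both methyl groups and both amino groups.

In this class two molecules meet at the saddle point; its barriers here are measured from the separated molecules, at B3LYP-D3(BJ)/def2-SVP, on that level's own geometries and harmonic frequencies, each gas ideal at 1 atm, 298.15 K.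

The Gibbs free energy of activation is the electronic barrier plus the changes in zero-point energy and thermal enthalpy, plus the entropy term, which is minus the temperature times the change in entropy.

This step has an electronic barrier of 49.6 kcal/mol; in free energy it stands at 65.2 kcal/mol: a correction of +15.6 kcal/mol.

+15.7 kcal/mol is the entropy term by itself: where two molecules moved and turned freely, one unit does so at the saddle point, and the rest has become vibration.

Counted over 46 of the class's steps, the correction has a median of +14.1 kcal/mol; the middle four fifths reach from +12.8 kcal/mol to +15.1 kcal/mol; the step told here lies over that range.

On a further step of the class add 14.1 kcal/mol to the electronic barrier and keep a margin of 1.3 kcal/mol: that held in at least four of five counted steps.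

Here: 49.6 kcal/mol plus 14.1 kcal/mol makes 63.7 kcal/mol, against 65.2 kcal/mol computed: 1.5 kcal/mol apart, outside the margin.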